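Start with the drawing: `COC(OC)[CH2:8][OH:6].C1C[C:4](=[O:2])C1>>COC(OC)[CH:8]=[O:6].C1C[CH:4]([OH:2])C1`. What sits on the reacting atoms? On the left, C8 carries the oxygen O6, with H6 on it, and the hydrogen H8, and the neighbour of C8 is a carbon bearing two methoxy groups. In the other molecule, C4 is the carbonyl carbon of a four-membered ring, O2 is double-bonded to it, and both its ring neighbours are methylene carbons. So which bonds have to change? Two bonds must form and two must break: H8-C8 breaks and H8-C4 forms, O6-H6 breaks and H6-O2 forms. C8-O6 rises to a double bond and C4-O2 drops to a single bond.

As drawn, from left to right, this step is an uncatalysed transfer of two hydrogens from an alcohol to a carbonyl group.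

The saddle point and the minima on both sides were optimised at B3LYP-D3(BJ)/def2-SVP, and every other level you meet here is a single point on those geometries. Two questions are open for you. How high is the barrier, and how far does the number differ from level to level?

The setting, unless another is named: electronic energy, B3LYP-D3(BJ)/def2-SVP, the gas phase, with a barrier measured from the separated molecules. The calculation gives a 24.2 kcal/mol barrier at B3LYP-D3(BJ)/def2-SVP in the gas phase, in electronic energy, above the separated molecules. And the step from end to end? For that you have a 10.2 kcal/mol reaction energy at B3LYP-D3(BJ)/def2-SVP in the gas phase, in electronic energy, between the separate, relaxed molecules of the two sides.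

Now keep the structures and take B3LYP-D3(BJ)/def2-TZVP. What comes out? On those geometries you get a 29.3 kcal/mol barrier at B3LYP-D3(BJ)/def2-TZVP//B3LYP-D3(BJ)/def2-SVP in the gas phase, in electronic energy, above the separated molecules. Beside it stands a 10.4 kcal/mol reaction energy at B3LYP-D3(BJ)/def2-TZVP//B3LYP-D3(BJ)/def2-SVP in the gas phase, in electronic energy, between the separate, relaxed molecules of the two sides. Going from B3LYP-D3(BJ)/def2-SVP to B3LYP-D3(BJ)/def2-TZVP//B3LYP-D3(BJ)/def2-SVP, in electronic energy in the gas phase, raises the barrier, counted from the separated molecules, by 5.1 kcal/mol.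

Next comes a second functional, with two basis sets, and you begin with M06-2X/6-311+G(d,p). Here you find a 32.2 kcal/mol barrier at M06-2X/6-311+G(d,p)//B3LYP-D3(BJ)/def2-SVP in the gas phase, in electronic energy, above the separated molecules, and for the whole step a 9.7 kcal/mol reaction energy at M06-2X/6-311+G(d,p)//B3LYP-D3(BJ)/def2-SVP in the gas phase, in electronic energy, between the separate, relaxed molecules of the two sides. Going from B3LYP-D3(BJ)/def2-SVP to M06-2X/6-311+G(d,p)//B3LYP-D3(BJ)/def2-SVP, in electronic energy in the gas phase, raises the barrier, counted from the separated molecules, by 8.0 kcal/mol.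

What about M06-2X/def2-TZVP? On the same geometries you get a 31.9 kcal/mol barrier at M06-2X/def2-TZVP//B3LYP-D3(BJ)/def2-SVP in the gas phase, in electronic energy, above the separated molecules. Write next to it a 9.7 kcal/mol reaction energy at M06-2X/def2-TZVP//B3LYP-D3(BJ)/def2-SVP in the gas phase, in electronic energy, between the separate, relaxed molecules of the two sides. Going from B3LYP-D3(BJ)/def2-SVP to M06-2X/def2-TZVP//B3LYP-D3(BJ)/def2-SVP, in electronic energy in the gas phase, raises the barrier, counted from the separated molecules, by 7.7 kcal/mol.

One functional remains, PBE0-D3(BJ)/def2-SVP, on the basis set of the optimisation. For the climb you now have a 22.2 kcal/mol barrier at PBE0-D3(BJ)/def2-SVP//B3LYP-D3(BJ)/def2-SVP in the gas phase, in electronic energy, above the separated molecules. With it goes a 10.4 kcal/mol reaction energy at PBE0-D3(BJ)/def2-SVP//B3LYP-D3(BJ)/def2-SVP in the gas phase, in electronic energy, between the separate, relaxed molecules of the two sides. Going from B3LYP-D3(BJ)/def2-SVP to PBE0-D3(BJ)/def2-SVP//B3LYP-D3(BJ)/def2-SVP, in electronic energy in the gas phase, lowers the barrier, counted from the separated molecules, by 2.0 kcal/mol.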